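How high is the barrier for each of the two ways the silyl group can move around this ring?

Let's begin with the drawing, before any energy comes in. The starting molecule, `Brc1ccc([C:5]2=[CH:9][CH:2]=[CH:4][C@H:6]2[SiH3:7])cc1`, is built on a ring of five carbons that carries a bromophenyl group and a silyl group. The silyl group sits on C6, and C6 also carries one hydrogen. The other four ring carbons are joined by two double bonds, C5-C9 and C2-C4. C6 has two ring neighbours, and these are the carbons to look at. On one side stands C4, which carries only a hydrogen. On the other side stands C5, which carries the bromophenyl group.

Those two neighbours give the fork. Path 1 is `Brc1ccc([C:5]2=[CH:9][CH:2]=[CH:4][C@H:6]2[SiH3:7])cc1>>Brc1ccc([C:5]2=[CH:6][C@H:4]([SiH3:7])[CH:2]=[CH:9]2)cc1`. Here Si7-C4 forms and Si7-C6 breaks. Around the ring, C6-C5 and C2-C9 rise to double bonds, while C4-C2 and C9-C5 drop to single bonds. The bromophenyl group stays on a doubly bonded C5.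

Path 2 is `Brc1ccc([C:5]2=[CH:9][CH:2]=[CH:4][C@@H:6]2[SiH3:7])cc1>>Brc1ccc([C@:5]2([SiH3:7])[CH:6]=[CH:4][CH:2]=[CH:9]2)cc1`. Here Si7-C5 forms and Si7-C6 breaks. This time C6-C4 and C9-C2 rise to double bonds, while C5-C9 and C2-C4 drop to single bonds. C5 ends up carrying both the silyl group and the bromophenyl group. So both paths break the same bond, and they part over the bond that forms. The starting molecules drawn for the two paths are mirror images, but either enantiomer can take either path.

What would one expect from these structures alone? The forecaster reasoned that the receiving carbon would make the difference. It expected the silyl hydrogens arriving at C5 to press against the ortho hydrogens of the bromophenyl ring. The bromophenyl ring would also have to twist out of conjugation with the diene. On path 1 the silyl group would arrive at an open ring carbon, and the aryl ring would keep its conjugation throughout. The forecaster judged that path 1 would have the lower barrier, and it guessed a size for the gap between the two.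

Now to the energies: the level is ωB97M-V/def2-TZVP//B3LYP-D3(BJ)/def2-SVP in the gas phase and the energies are given in electronic energy, unless something else is named; a barrier is counted from the reactant at its lowest located minimum. The blind forecast that path 1 would have the lower barrier holds: the barrier in electronic energy above the reactant at its lowest located minimum at ωB97M-V/def2-TZVP//B3LYP-D3(BJ)/def2-SVP in the gas phase on path 2, 14.5 kcal/mol, is higher than that on path 1, 12.5 kcal/mol. As to the size, the blind forecast of 2.5 kcal/mol for the gap by which path 1 would lie below the other, both barriers taken in electronic energy above the reactant at its lowest located minimum at ωB97M-V/def2-TZVP//B3LYP-D3(BJ)/def2-SVP in the gas phase, came out 0.5 kcal/mol too large, which counts as a hit.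

Next, follow each path up to its transition state, and keep the two silicon-carbon distances in view. For the terms used from here on, the bond orders are of Wiberg's kind, in the IAO basis and the charges are IAO charges, at B3LYP-D3(BJ)/def2-SVP. Start with path 1, where Si7-C4 at the transition state of path 1, 2.14 Å, and Si7-C6, 2.16 Å, are about the same. Turn then to path 2, where Si7-C5 at the transition state of path 2, 2.16 Å, and Si7-C6, 2.18 Å, are about the same. Where the saddle points sit along each path is a separate question, and the transition state is central in both paths. Now the atoms of the breaking bond: the two paths are about the same in the Si7-C6 distance, the charge on Si7 and the charge on C6, all at the transition state.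

The carbon that receives the silyl group is the place to look next. The calculation places -0.25 e on C4 at the transition state of path 1 and -0.10 e on C5 at the transition state of path 2.

Beyond the saddle points lie the two products, `[SiH3][C@@H]1C=CC(c2ccc(Br)cc2)=C1` and `[SiH3]C1(c2ccc(Br)cc2)C=CC=C1`. For these, the reaction energy in electronic energy between the separate, relaxed molecules of the two sides at ωB97M-V/def2-TZVP//B3LYP-D3(BJ)/def2-SVP in the gas phase on path 2, 5.4 kcal/mol, is higher than that on path 1, 0.7 kcal/mol.

With both barriers on the table, path 1 is favoured over path 2, of the paths computed. In numbers, the barrier in electronic energy above the reactant at its lowest located minimum at ωB97M-V/def2-TZVP//B3LYP-D3(BJ)/def2-SVP in the gas phase of path 2 lies 2.0 kcal/mol above that of path 1. Last, a look at the level used for the geometries: the barrier in electronic energy above the reactant at its lowest located minimum at B3LYP-D3(BJ)/def2-SVP in the gas phase on path 2, 17.2 kcal/mol, is higher than that on path 1, 14.7 kcal/mol.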